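Look at what sits on the reacting atoms in this drawing: `CC(=O)/[CH:4]=[N+:8](\C)[CH2-:7].C[C:6]([N+](=O)[O-])=[CH2:1]>>CC(=O)[C@@H:4]1[N:8](C)[CH2:7][CH2:1][C@@:6]1(C)[N+](=O)[O-]`. As drawn, from left to right, this step is a 1,3-dipolar cycloaddition of an azomethine ylide to an alkene. Partner A is `[CH2-:7]/[N+:8](C)=[CH:4]/C(C)=O`, which bears C4, C7 and N8, and partner B is `[CH2:1]=[C:6](C)[N+](=O)[O-]`, which bears C1 and C6.

What do you see on partner A? On C4 you find an acetyl group and one hydrogen, and a double bond joins C4 to N8. N8 carries a methyl group and a positive formal charge. C7 is a bare methylene end with a negative formal charge. Now partner B. C6 bears a methyl group and a nitro group, whereas C1 is an unsubstituted methylene end of the double bond. Which bonds have to change? C4-C6 forms and C7-C1 forms, and C6-C1 and C4-N8 each drop to a single bond. The product is a five-membered ring with one nitrogen in it, and the acetyl and nitro groups stand on neighbouring ring carbons.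

What would you expect from these structures alone? The forecaster reasoned that the acetyl group should pull charge away from C4 and leave the negative charge on the bare C7, which is probably mistaken, since the acetyl group draws that charge towards the C4 end and onto its own oxygen, as in an enolate. It also reasoned that the nitro group should make C1 the electrophilic site of partner B. The forecaster judged that, on those premises, C7 should reach for C1 as the natural match, and that C4-C6 should trail because it joins two substituted carbons. The forecaster concluded that C7-C1 should be the bond further along at the transition state. It guessed a distance for each forming bond from that picture, with C4-C6 the longer of the two. It expected a free-energy cost for organising the pair and starting C7-C1 from their complex.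

Now go to the saddle point, which has a single imaginary frequency of 252i cm-1. How far apart are the reacting carbons there? The optimised structure has C4-C6 at 2.75 Å and C7-C1 at 2.30 Å at the transition state. The forecast of 2.80 Å for C4-C6 turned out 0.05 Å too long, which counts as a hit. On the other contact, the forecast of 2.20 Å for C7-C1 turned out 0.10 Å too short, which counts as a hit. For comparison, the two new bonds settle at a C4-C6 distance of 1.61 Å at the product end of the path and a C7-C1 distance of 1.55 Å.

How much bonding is there at the saddle point? By bond order is meant the Wiberg bond order in the IAO basis, by charge the IAO charge, at B3LYP-D3(BJ)/def2-SVP. In those terms the structure shows C4-C6 with a bond order of 0.12 at the transition state and C7-C1 with a bond order of 0.30. The old double bond of partner B shows C6-C1 with a bond order of 1.58. How far has each new bond come? C4-C6 has made 10% of its change in bond order, and C7-C1 has made 26% of its change in bond order. The two forming bonds have made 18% of their change in bond order on average. And the sequence along the path? Along the path C7-C1 changes before C4-C6. The blind forecast that C7-C1 would be further along than C4-C6 at the transition state has the numbers leaning in its favour: they put C7-C1 ahead, though not by enough on every measure for a firm call. Where on the way from reactants to product does this point lie? This is an early transition state, and along the path the bonds change in one stage.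

Which partner gives electrons? Partner A has given up 0.20 e of charge at the transition state, and partner B has taken up 0.20 e of charge at the transition state.

Now to the energies. Unless something else is named, an energy here is a free energy (harmonic, 1 atm) at ωB97M-V/def2-TZVP on geometries from B3LYP-D3(BJ)/def2-SVP in the gas phase and a barrier is counted from the complex of the two partners. What does it cost to bend each partner into shape? The electronic distortion energy of partner A at B3LYP-D3(BJ)/def2-SVP in the gas phase, 5.3 kcal/mol, and that of partner B, 4.7 kcal/mol, are about the same. The contact between them brings an electronic interaction energy of -20.6 kcal/mol between the two distorted partners at the transition state at B3LYP-D3(BJ)/def2-SVP in the gas phase.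

How high is the barrier, then? On the geometries optimised at B3LYP-D3(BJ)/def2-SVP, the saddle point's and those of the minima on both sides, the barrier in free energy (harmonic, 1 atm) above the complex of the two partners in the gas phase comes to 3.4 kcal/mol at B3LYP-D3(BJ)/def2-SVP, 4.2 kcal/mol at B3LYP/6-31G(d), 3.9 kcal/mol at M06-2X/6-31G(d), 3.0 kcal/mol at PBE0-D3(BJ)/def2-TZVP and 5.6 kcal/mol at ωB97M-V/def2-TZVP. The blind forecast of 12.0 kcal/mol for the barrier in free energy (harmonic, 1 atm) above the complex of the two partners at ωB97M-V/def2-TZVP//B3LYP-D3(BJ)/def2-SVP in the gas phase turned out 6.4 kcal/mol too high. And where does the step end? It closes with a reaction energy that comes to -41.4 kcal/mol between the minima at the two ends of the path, in free energy (harmonic, 1 atm) at ωB97M-V/def2-TZVP//B3LYP-D3(BJ)/def2-SVP in the gas phase.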